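Student: How far along its path does the saddle point of this rearrangement lie, and does this step go with others of its kind?

Tutor: Start with what sits on the reacting atoms, as drawn in `ClC(Cl)(Cl)[C:8]([O:2][C@H:9](c1ccccc1)[CH:7]=[CH2:3])=[NH:6]>>ClC(Cl)(Cl)[C:8](=[O:2])[NH:6][CH2:3]/[CH:7]=[CH:9]\c1ccccc1`. On the left stands `[CH2:3]=[CH:7][C@H:9]([O:2][C:8](=[NH:6])C(Cl)(Cl)Cl)c1ccccc1`. C8 carries a trichloromethyl group and is joined to two other reacting atoms: to O2 by a single bond and to N6 by a double bond. N6 bears one hydrogen and has C8 as its only other neighbour. O2 links C8 to C9. C9 is the stereocentre of the molecule, and it bears a phenyl group, one hydrogen, O2 and C7. C7 carries one hydrogen and is doubly bonded to C3, a methylene end with two hydrogens. The reacting atoms make a chain that runs N6, C8, O2, C9, C7, C3, and the two ends of that chain, N6 and C3, are unbonded in the reactant.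

As drawn, from left to right, this step is a [3,3]-sigmatropic rearrangement of an allylic imidate to an amide (the Overman type).

Now follow the bonds through the step. N6-C3 forms, a new bond between the nitrogen and the methylene end. O2-C9 breaks, which parts the oxygen from the carbon that bears the phenyl group. C8-O2 rises to a double bond, and N6-C8 drops to a single bond. C9-C7 rises to a double bond, and C7-C3 drops to a single bond. All six changes belong to the same step, and at the saddle point the reacting atoms form a ring of six atoms, a chair.

The result on the right is `[O:2]=[C:8]([NH:6][CH2:3]/[CH:7]=[CH:9]\c1ccccc1)C(Cl)(Cl)Cl`. The trichloromethyl group stands on C8, now the carbonyl carbon of the amide. N6 keeps its hydrogen and is joined to C8 and C3. C9 has become an alkene carbon with the phenyl group and one hydrogen, and the stereocentre of the reactant is gone.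

Look again at the substituents around the two bonds that are made and broken. The bond that breaks, O2-C9, has the phenyl group on its carbon. The bond that forms, N6-C3, joins a nitrogen with one hydrogen to a carbon with two. The trichloromethyl group stands on C8, the atom between O2 and N6, and C7 in the middle of the allyl part carries only its hydrogen.

Counted from the minimum at the reactant end of the path, the energies are electronic, at B3LYP-D3(BJ)/def2-SVP in the gas phase; how far a bond has come is measured by the share made of its change in Wiberg bond order from end to end of the path. This step's barrier is 26.6 kcal/mol and its reaction energy -22.8 kcal/mol. The saddle point in numbers: N6-C3 2.34 Å (bond order 0.22) and O2-C9 2.03 Å (bond order 0.33). There the two forming and breaking bonds have come 42% of their way on the mean; in its class, 90 steps computed alike, the median is 45% and eight of ten lie between 43% and 48%: this step lies at the lower edge of that span, within a point of its end. Up to a reaction energy of -19.1 kcal/mol, their median, these steps make up the more downhill half, with saddle points at a median of 45%; the other half at 46%: within a point of each other: in this class the two halves do not part; this step is of the more downhill half. Its class beside two others computed alike, in the order of their median reaction energies; each gives that median and the median of how far the bonds have come at the saddle points: a 1,3-dipolar cycloaddition of a nitrone to an alkyne, 223 steps: -43.3 kcal/mol, 31%; this step's class, 90 steps: -19.1 kcal/mol, 45%; a loss of dihydrogen from a five-membered ring (a 1,4-elimination across the ring), 128 steps: +10.1 kcal/mol, 47%. Over the steps of this step's class the bond in N6-C3's place is the further along at the saddle point in 0 of every 100, the one in O2-C9's place in 92; in 8 the two are level or no call can be made; in this step O2-C9 is the further along. Eight of ten or more of the steps of this step's class keep within 3 points of its median; allow for as much on a next step of the class. This step's barrier is better taken from ωB97M-V/def2-TZVP, which on the same geometries gives 34.5 kcal/mol. For steps of this kind ωB97M-V/def2-TZVP puts the reaction energy about 3 kcal/mol higher than B3LYP-D3(BJ)/def2-SVP does, which would make it about -20 kcal/mol for this step. At ωB97M-V/def2-TZVP the median reaction energy for this step's class would be about -16 kcal/mol in place of -19.1 kcal/mol.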